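Two bonds to track in `C=[CH:1][O:4]/[N:9]=C\N>>C=[CH:1]/[N+:9](=C/N)[O-:4]`: C1-N9 forms and C1-O4 breaks. Reading the drawing: C1 is the inner carbon of the vinyl group, bonded to O4 and carrying the terminal methylene. O4 has a single bond to N9, and N9 has a double bond to the carbon that bears the amino group. In the product the vinyl group is attached to N9 through C1, O4 is bonded to N9 alone and has a formal negative charge, and N9 has a formal positive charge. The oxygen-nitrogen link is there on both sides, and so is the double bond from that nitrogen to carbon. So C1 shifts from O4 to N9 in one step, and a neutral molecule becomes one with two formal charges.

What is open: how high is the saddle point above the reactant end? How far does that number differ from level to level, with the structures left as they are? And what is the energy between the two ends?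

The saddle point and the minima on both sides were optimised at B3LYP-D3(BJ)/def2-SVP, and every other level here is a single point on those geometries. The level is B3LYP-D3(BJ)/def2-SVP in the gas phase and the energies are given in electronic energy, unless something else is named; a barrier is counted from the minimum at the reactant end of the path. Start from the geometry's own level: the step has a barrier in electronic energy above the minimum at the reactant end of the path at B3LYP-D3(BJ)/def2-SVP in the gas phase that comes to 60.1 kcal/mol. The path also has an 8.8 kcal/mol reaction energy in electronic energy between the minima at the two ends of the path at B3LYP-D3(BJ)/def2-SVP in the gas phase.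

Keep the basis set and take plain B3LYP/def2-SVP next. This single point gives a barrier in electronic energy above the minimum at the reactant end of the path at B3LYP/def2-SVP//B3LYP-D3(BJ)/def2-SVP in the gas phase that comes to 60.6 kcal/mol. It also gives a 10.0 kcal/mol reaction energy in electronic energy between the minima at the two ends of the path at B3LYP/def2-SVP//B3LYP-D3(BJ)/def2-SVP in the gas phase. In electronic energy in the gas phase, the change from B3LYP-D3(BJ)/def2-SVP to B3LYP/def2-SVP//B3LYP-D3(BJ)/def2-SVP moves the barrier, counted from the minimum at the reactant end of the path, by 0.5 kcal/mol, which counts as about the same.

Two levels remain, and each brings another basis set along with another functional. Take M06-2X/def2-TZVP now. Its single point has a barrier in electronic energy above the minimum at the reactant end of the path at M06-2X/def2-TZVP//B3LYP-D3(BJ)/def2-SVP in the gas phase that comes to 60.7 kcal/mol. Beside that stands a 9.6 kcal/mol reaction energy in electronic energy between the minima at the two ends of the path at M06-2X/def2-TZVP//B3LYP-D3(BJ)/def2-SVP in the gas phase. In electronic energy in the gas phase, the change from B3LYP-D3(BJ)/def2-SVP to M06-2X/def2-TZVP//B3LYP-D3(BJ)/def2-SVP moves the barrier, counted from the minimum at the reactant end of the path, by 0.6 kcal/mol, which counts as about the same.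

On the same structures the calculation finds a barrier in electronic energy above the minimum at the reactant end of the path at ωB97M-V/def2-TZVP//B3LYP-D3(BJ)/def2-SVP in the gas phase that comes to 60.8 kcal/mol. With it comes a 10.0 kcal/mol reaction energy in electronic energy between the minima at the two ends of the path at ωB97M-V/def2-TZVP//B3LYP-D3(BJ)/def2-SVP in the gas phase. In electronic energy in the gas phase, the change from B3LYP-D3(BJ)/def2-SVP to ωB97M-V/def2-TZVP//B3LYP-D3(BJ)/def2-SVP moves the barrier, counted from the minimum at the reactant end of the path, by 0.8 kcal/mol, which counts as about the same.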